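`[CH2:6]=[N+:1]=[N-:8].CC[C:5]#[C:2]C>>CC[C:5]1=[C:2](C)[N:8]=[N:1][CH2:6]1`

`[CH2:6]=[N+:1]=[N-:8].COC[C:5]#[C:2]C>>COC[C:5]1=[C:2](C)[N:8]=[N:1][CH2:6]1`

The two reactions drawn here belong to one class: read from left to right, each is a 1,3-dipolar cycloaddition of a diazo compound to an alkyne.

The single change between the two structures lies in the alkyne: the ethyl member has an ethyl group on C5, and the methoxymethyl member has a methoxymethyl group on that atom. In both members the other partner is diazomethane, with C6 as its carbon end, N1 as its central nitrogen and N8 as its terminal nitrogen. C5 and C2 are the triple-bonded carbons of the alkyne, and C2 bears a methyl group in both members. Two bonds form, C6-C5 and N8-C2, and no bond is drawn as breaking. C6-N1 drops to a single bond, and C5-C2 is drawn as a double bond in the products. The changed group sits directly on C5, an atom that gains a bond, and its ether oxygen stands one carbon away from C5. Each product is a five-membered ring of C5, C2, N8, N1 and C6, with a nitrogen-nitrogen double bond.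

No structure is optimised anew for either level: the geometries are those of B3LYP-D3(BJ)/def2-SVP; a gap is called only where it is larger than 1.0 kcal/mol; a barrier means, for both members, the height above the separated molecules; every barrier below is an electronic energy in the gas phase.

At B3LYP-D3(BJ)/def2-SVP the barrier is 16.2 kcal/mol for the ethyl member and 12.6 kcal/mol for the methoxymethyl member; the gap is 3.6 kcal/mol, and the lower barrier is the methoxymethyl member's.

The barriers at B3LYP-D3(BJ)/def2-TZVP are 18.2 kcal/mol for the ethyl member and 15.4 kcal/mol for the methoxymethyl member: the two lie 2.8 kcal/mol apart, and the methoxymethyl member has the lower barrier.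

The change from B3LYP-D3(BJ)/def2-SVP to B3LYP-D3(BJ)/def2-TZVP moves the ethyl member's barrier by +2.0 kcal/mol and the methoxymethyl member's by +2.8 kcal/mol; taken as the methoxymethyl member's barrier less the ethyl member's, the gap is -3.6 kcal/mol at B3LYP-D3(BJ)/def2-SVP and -2.8 kcal/mol at B3LYP-D3(BJ)/def2-TZVP, a move of 0.8 kcal/mol.

Over 560 counted pairs, made of 484 reactions of this class, a barrier's move has a median size of 2.5 kcal/mol, a gap's move one of 0.4 kcal/mol, and eight of ten gaps move by no more than 1.0 kcal/mol; where the gap is called at B3LYP-D3(BJ)/def2-SVP, in 403 pairs, the order holds at B3LYP-D3(BJ)/def2-TZVP in 353, turns in 1 and is too close to call in 49; this pair is among those counted.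

When a further pair of the class is taken up, carry the gap over from B3LYP-D3(BJ)/def2-SVP to B3LYP-D3(BJ)/def2-TZVP unchanged and allow 1.0 kcal/mol, which covers eight cases of ten; a single barrier is another matter: its median move, 2.5 kcal/mol, is at least twice the gap's, 0.4 kcal/mol; what is counted is what the change of level does to a pair's gap, not the error of either level.

Worked on this pair: a move of 0.8 kcal/mol, within the allowance of 1.0 kcal/mol; the order of the two holds, with the methoxymethyl member the lower at B3LYP-D3(BJ)/def2-SVP as at B3LYP-D3(BJ)/def2-TZVP.

How often such an estimate holds was counted on some computed cases of the class; for further cases it may hold less often.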